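Question: what bonds does each of the four cycloaddition paths of `CC(C)/C=[S+]/[O-]` with `C=Cc1ccc(Br)cc1` make, how high is each barrier, and what goes with the barrier?

As drawn, `CC(C)/[CH:7]=[S+:1]/[O-:8]` carries an isopropyl group on C7. C7 is doubly bonded to S1, S1 bears the formal positive charge, and O8 on sulfur bears the formal negative charge. The partner `Brc1ccc([CH:9]=[CH2:2])cc1` carries the bromophenyl group on C9, and C2 is the unsubstituted methylene end of the double bond.

Two new bonds form on every path, one from C7 and one from O8, and they go to the two alkene carbons. The fork lies in which carbon goes where. On the substituted carbon at oxygen paths, C7-C2 and O8-C9 form: `CC(C)/[CH:7]=[S+:1]/[O-:8].Brc1ccc([CH:9]=[CH2:2])cc1>>CC(C)[C@@H:7]1[S:1][O:8][C@@H:9](c2ccc(Br)cc2)[CH2:2]1`. On the substituted carbon at carbon paths, C7-C9 and O8-C2 form: `CC(C)/[CH:7]=[S+:1]/[O-:8].Brc1ccc([CH:9]=[CH2:2])cc1>>CC(C)[C@@H:7]1[S:1][O:8][CH2:2][C@H:9]1c1ccc(Br)cc1`. On all of them C7-S1 drops to a single bond, and the bond between the two alkene carbons drops to a single bond. Each connection comes as an exo and an endo path, and these lead to different stereoisomers. The exo substituted carbon at oxygen path gives `CC(C)[C@H:7]1[CH2:2][C@H:9](c2ccc(Br)cc2)[O:8][S:1]1`, the endo substituted carbon at oxygen path `CC(C)[C@@H:7]1[CH2:2][C@H:9](c2ccc(Br)cc2)[O:8][S:1]1`, the exo substituted carbon at carbon path `CC(C)[C@@H:7]1[S:1][O:8][CH2:2][C@H:9]1c1ccc(Br)cc1` and the endo substituted carbon at carbon path `CC(C)[C@@H:7]1[S:1][O:8][CH2:2][C@@H:9]1c1ccc(Br)cc1`. In the first two rings C2 stands between C7 and C9. In the other two rings C7 and C9 are bonded to each other, and the isopropyl and bromophenyl groups stand on neighbouring ring carbons.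

From these structures the forecaster reasoned that the alkene would react through its terminal carbon C2, because that would leave the developing electron deficiency on C9 beside the aryl ring. The forecaster expected that the two at-oxygen paths would lie below the two at-carbon paths, because neighbouring isopropyl and aryl groups should get in each other's way. Within the at-oxygen pair the forecaster expected that endo would come first, because the aryl group would make a stabilizing contact with the sulfur-oxygen part of the dipole at small penalty. Within the at-carbon pair the forecaster expected that exo would come below endo, because the endo arrangement would cram the aryl group against the isopropyl group and the sulfur lone pairs.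

For the energies, barriers are counted from the separated molecules; unless something else is named they are given in electronic energy, in the gas phase, at ωB97M-V/def2-TZVP//B3LYP-D3(BJ)/def2-SVP. Now the order of the four barriers. The blind forecast that the barriers would rise in the order the endo substituted carbon at oxygen path, the exo substituted carbon at oxygen path, the exo substituted carbon at carbon path and the endo substituted carbon at carbon path does not hold: in rising order of the barrier in electronic energy above the separated molecules at ωB97M-V/def2-TZVP//B3LYP-D3(BJ)/def2-SVP in the gas phase: the endo substituted carbon at oxygen path, 15.5 kcal/mol; the endo substituted carbon at carbon path, 16.8 kcal/mol, and the exo substituted carbon at oxygen path, 17.6 kcal/mol, about the same; the exo substituted carbon at carbon path, 18.8 kcal/mol.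

The series spans a range of 3.3 kcal/mol between the lowest and the highest value of the barrier in electronic energy above the separated molecules at ωB97M-V/def2-TZVP//B3LYP-D3(BJ)/def2-SVP in the gas phase in the series. Take the two endo paths next. The endo substituted carbon at oxygen path is favoured over the endo substituted carbon at carbon path, of the paths computed. In the calculation, the barrier in electronic energy above the separated molecules at ωB97M-V/def2-TZVP//B3LYP-D3(BJ)/def2-SVP in the gas phase of the endo substituted carbon at oxygen path lies 1.3 kcal/mol below that of the endo substituted carbon at carbon path. For the pair that joins C7 to C2, the barrier in electronic energy above the separated molecules at ωB97M-V/def2-TZVP//B3LYP-D3(BJ)/def2-SVP in the gas phase of the endo substituted carbon at oxygen path lies 2.1 kcal/mol below that of the exo substituted carbon at oxygen path.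

What do the transition states look like? The reacting atoms form a ring of five atoms on all four paths. For the progress of the bonds, by bond order is meant the Wiberg bond order in the IAO basis, at B3LYP-D3(BJ)/def2-SVP. The transition state is early in all four paths.

Start with the exo path that joins C7 to C2. C7-C2 stands at 46% of its change in bond order at the transition state of the exo substituted carbon at oxygen path, and O8-C9 stands at 23% of its change in bond order. C7-C2 is further along than O8-C9 at the transition state of the exo substituted carbon at oxygen path. Its endo partner makes the same two bonds. C7-C2 stands at 45% of its change in bond order at the transition state of the endo substituted carbon at oxygen path, and O8-C9 stands at 20% of its change in bond order. At the transition state of the endo substituted carbon at oxygen path, O8-C9 is less advanced than C7-C2.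

The two paths that join C7 to C9 also close O8-C2. C7-C9 stands at 34% of its change in bond order at the transition state of the exo substituted carbon at carbon path, and O8-C2 stands at 42% of its change in bond order. For the endo case, C7-C9 stands at 34% of its change in bond order at the transition state of the endo substituted carbon at carbon path, and O8-C2 stands at 43% of its change in bond order. Across the four transition states, in rising order of the synchronicity at the transition state: the endo substituted carbon at oxygen path, 0.60; the exo substituted carbon at oxygen path, 0.67; the endo substituted carbon at carbon path, 0.88, and the exo substituted carbon at carbon path, 0.89, about the same.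

Now the reaction energies. In rising order of the reaction energy in electronic energy between the separate, relaxed molecules of the two sides at ωB97M-V/def2-TZVP//B3LYP-D3(BJ)/def2-SVP in the gas phase: the endo substituted carbon at oxygen path, -35.8 kcal/mol, and the exo substituted carbon at oxygen path, -35.7 kcal/mol, about the same; the endo substituted carbon at carbon path, -33.9 kcal/mol, and the exo substituted carbon at carbon path, -33.7 kcal/mol, about the same. Does the reaction energy go along with the barrier here?

Among the four paths, in every pair that differs in both, the lower barrier in electronic energy above the separated molecules at ωB97M-V/def2-TZVP//B3LYP-D3(BJ)/def2-SVP in the gas phase goes with the lower reaction energy between the separate, relaxed molecules of the two sides; in two further pairs the barrier differs though the reaction energy does not.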